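Bonds to make and break, read off the drawing: `[BH3-:4][NH3+:3].CC(C)CC[C:9](C)=[O:8]>>[BH2:4][NH2:3].CC(C)CC[C@@H:9](C)[OH:8]`. As drawn, from left to right, this step is a transfer of two hydrogens from an amine borane to a carbonyl group. H3-O8 and H4-C9 form; H3-N3 and B4-H4 break. H3 is one of the three hydrogens on N3 of the amine borane, and H4 is one of the three on B4. N3 and B4 are joined to each other and carry formal charges, plus on N3 and minus on B4. The other molecule is an open-chain ketone. Its carbonyl carbon C9 bears a methyl group and a chain of two methylene groups that ends in a carbon with two methyl groups of its own. H3 passes from N3 to the carbonyl oxygen O8, and H4 passes from B4 to C9. C9-O8 drops to a single bond. Two products come out: an alcohol with its hydroxyl group at O8, and a neutral boron-nitrogen molecule with two hydrogens left on each of B4 and N3. C9 now carries the former H4, O8, the methyl group and the chain, and the alcohol is drawn as a single enantiomer, with a defined configuration at C9. Barriers are heights above the separated molecules; nothing was optimised in a solvent model: the gas-phase geometries are kept, and the energy in such a model is computed on them as they are; barriers are told in electronic energy, at B3LYP-D3(BJ)/def2-SVP. This step has a barrier of 11.3 kcal/mol in a conductor-like polarizable continuum model of acetonitrile and one of 12.6 kcal/mol in the SMD (solvation model based on density) continuum model of acetonitrile: a change of +1.3 kcal/mol. Across the 292 steps counted in this class, the same change of model shifts the barrier by +1.4 kcal/mol in the median, and by +1.1 kcal/mol to +1.6 kcal/mol in eight of ten; this step belongs to those counted and lies within that span. Where a further step of this class comes in, add 1.4 kcal/mol to the value in the conductor-like model of acetonitrile, and the result estimates that step's barrier in the SMD model of acetonitrile, in most cases within 0.3 kcal/mol (so far does the span reach from its median); what the margin covers is the shift's spread among the counted steps, not a model's error. Carried out on this step, the rule gives 11.3 kcal/mol plus 1.4 kcal/mol, that is 12.7 kcal/mol, and the calculation in the SMD model of acetonitrile has 12.6 kcal/mol; the gap, 0.1 kcal/mol, lies inside the margin; without the 1.4 kcal/mol of the rule the gap is 1.3 kcal/mol.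

How often such an estimate holds was counted on some computed cases of the class; for further cases it may hold less often.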